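Begin with me at the reactant end of the path, where you have two structures to read. Here is the step as drawn: `C/[N:1]=[N+:5](\C)[N-:4]C(=O)C(F)F.N#CC[C:9]#[CH:2]>>C[N:1]1[N:5](C)[N:4](C(=O)C(F)F)[C:9](CC#N)=[CH:2]1`. As drawn, from left to right, this step is a 1,3-dipolar cycloaddition of an azimine to an alkyne.

Take the left partner, `C/[N:1]=[N+:5](\C)[N-:4]C(=O)C(F)F`. You can trace a chain of three nitrogens, N1, N5 and N4. N1 carries a methyl group and is double-bonded to N5. N5 carries the second methyl group and the formal positive charge. N4 carries the formal negative charge and an acyl group, whose carbon next to the carbonyl holds two fluorines and a hydrogen. Now the right partner, `N#CC[C:9]#[CH:2]`. C2 is a terminal carbon with one hydrogen, triple-bonded to C9, and C9 carries a methylene group that ends in the cyano group.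

Set those beside the product, `C[N:1]1[N:5](C)[N:4](C(=O)C(F)F)[C:9](CC#N)=[CH:2]1`, where N1, N5, N4, C9 and C2 stand in a five-membered ring. Two bonds form, N1-C2 and N4-C9. N1-N5 drops to a single bond, and C2-C9 goes from triple to double as drawn. Read the labels with care: the nitrogen with the acyl group is joined to the carbon with the methylene group, so the methyl-bearing end nitrogen is joined to the carbon with the hydrogen. No bond is drawn as breaking, and you will find the drawn charges on N5 and N4 gone from the product.

You need two conventions from here on. The bond orders are of Wiberg's kind, in the IAO basis and the charges are IAO charges. Energies are given in electronic energy at B3LYP-D3(BJ)/def2-SVP in the gas phase and a barrier is counted from the complex of the two partners, unless something else is named.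

So, along the path: how far apart stand N1 and C2, and N4 and C9? Once 26% of the stretch of the path in which the bonds change lies behind, the electronic energy at B3LYP-D3(BJ)/def2-SVP in the gas phase has come to 12.5 kcal/mol above the complex of the two partners; N1-C2 measures 2.23 Å (bond order 0.22), N4-C9 measures 2.35 Å (0.16).

Where does the transition state lie? Early or late is judged here by the bond orders: on average the two forming bonds have come 31% of their way at the transition state (early under 40%, late over 60%), which makes it early; the place on the way, in per cent of the stretch, is a second measure. 40% of the stretch of the path in which the bonds change lies before the transition state.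

How high is that saddle point? In the calculation, the climb comes out as a barrier of 14.5 kcal/mol in electronic energy above the complex of the two partners at B3LYP-D3(BJ)/def2-SVP in the gas phase. Beside it stands a barrier of 17.8 kcal/mol in electronic energy above the complex of the two partners at ωB97M-V/def2-TZVP//B3LYP-D3(BJ)/def2-SVP in the gas phase. The path runs in one stage.

Where do N1, C2, N4 and C9 stand at a point beyond the transition state? Once 76% of the stretch of the path in which the bonds change lies behind, the electronic energy at B3LYP-D3(BJ)/def2-SVP in the gas phase has come to 9.6 kcal/mol below the complex of the two partners; N1-C2 measures 1.63 Å (bond order 0.91), N4-C9 measures 1.80 Å (0.72).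

From the point at 76% of that stretch the energy has 40.5 kcal/mol yet to fall to the minimum at the product end of the path. The calculation gives a reaction energy of -50.1 kcal/mol in electronic energy between the minima at the two ends of the path at B3LYP-D3(BJ)/def2-SVP in the gas phase.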